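`C[N-:6][N+:5]#[C:7]C(F)(F)F.OC[C:1]#[CH:3]`

Which carbon of the triple bond ends up bonded to N6: C1, the one that carries the hydroxymethyl group, or C3, the one that carries only hydrogen?

Let us put the reaction on the board as drawn: `C[N-:6][N+:5]#[C:7]C(F)(F)F.OC[C:1]#[CH:3]>>C[n:6]1[n:5][c:7](C(F)(F)F)[cH:3][c:1]1CO`. One partner is `C[N-:6][N+:5]#[C:7]C(F)(F)F`, a chain in which N6 bears a methyl group and a formal negative charge, N5 bears a formal positive charge, and C7, triple-bonded to N5, bears the trifluoromethyl group. The other partner is `OC[C:1]#[CH:3]`, with C1 and C3 joined by the triple bond. The chain ends in N6 and C7, and each end takes one carbon of the triple bond, so a five-membered ring closes.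

There are two ways to pair these ends, and each way makes two new bonds. On the substituted carbon at nitrogen path, C7-C3 forms and N6-C1 forms, and we arrive at `C[n:6]1[n:5][c:7](C(F)(F)F)[cH:3][c:1]1CO`, where the hydroxymethyl group stands on the ring carbon next to N6. On the substituted carbon at carbon path, C7-C1 forms and N6-C3 forms, and we arrive at `C[n:6]1[cH:3][c:1](CO)[c:7](C(F)(F)F)[n:5]1`, where the hydroxymethyl group stands on the ring carbon next to C7. Whichever pairing we follow, the reacting atoms form a ring of five atoms at the transition state.

So three things are open. How far have the new bonds come at each transition state? How high is each barrier? And where do the two transition states part?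

The bond orders are of Wiberg's kind, in the IAO basis and the charges are IAO charges, at B3LYP-D3(BJ)/def2-SVP. We take the substituted carbon at nitrogen path, and its saddle point shows lengths of 2.17 Å for C7-C3 and 2.80 Å for N6-C1 at the transition state of the substituted carbon at nitrogen path. Now the substituted carbon at carbon path, whose saddle point shows lengths of 2.37 Å for C7-C1 and 2.42 Å for N6-C3 at the transition state of the substituted carbon at carbon path. How do the two new bonds stand to each other on this path? At the transition state of the substituted carbon at carbon path, C7-C1 and N6-C3 are about equally far along. Seen along the whole reaction, the transition state is early in both paths.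

Now the heights. The level is ωB97M-V/def2-TZVP//B3LYP-D3(BJ)/def2-SVP in the gas phase, the energies are given in electronic energy and a barrier is counted from the separated molecules, unless something else is named. In the calculation, going from the substituted carbon at nitrogen path to the substituted carbon at carbon path raises the barrier in electronic energy above the separated molecules at ωB97M-V/def2-TZVP//B3LYP-D3(BJ)/def2-SVP in the gas phase by 1.8 kcal/mol, from 5.4 kcal/mol to 7.2 kcal/mol. With those two barriers in view, the substituted carbon at nitrogen path is favoured over the substituted carbon at carbon path, of the paths computed. For the two products, the reaction energy in electronic energy between the separate, relaxed molecules of the two sides at ωB97M-V/def2-TZVP//B3LYP-D3(BJ)/def2-SVP in the gas phase on the substituted carbon at nitrogen path, -120.6 kcal/mol, is lower than that on the substituted carbon at carbon path, -118.5 kcal/mol. For comparison, the calculation also has that the barrier in electronic energy above the separated molecules at B3LYP-D3(BJ)/def2-SVP in the gas phase on the substituted carbon at carbon path, 2.5 kcal/mol, is higher than that on the substituted carbon at nitrogen path, -2.3 kcal/mol.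

Where do the two transition states part in their charges? We start at C7, the carbon that bears the trifluoromethyl group. The charge on C7 at the transition state of the substituted carbon at nitrogen path, -0.04 e, is more positive than that at the transition state of the substituted carbon at carbon path, -0.08 e. Turning to the carbons from the triple bond, we find -0.23 e on C3 at the transition state of the substituted carbon at nitrogen path and -0.01 e on C1. On the other side stand -0.06 e on C1 at the transition state of the substituted carbon at carbon path and -0.23 e on C3. Then N6, the atom we began with. The charge on N6 at the transition state of the substituted carbon at nitrogen path, -0.21 e, is more negative than that at the transition state of the substituted carbon at carbon path, -0.16 e. Does the barrier go along with the charge on N6 at the transition state? In this pair the lower barrier in electronic energy above the separated molecules at ωB97M-V/def2-TZVP//B3LYP-D3(BJ)/def2-SVP in the gas phase goes with the more negative charge on N6 at the transition state.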